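A: At the reactant end of the path every bond stands as drawn on the left of this scheme: `C[C@H:5]([O:1][CH:2]=[CH2:3])[C:7]#[C:9]c1ccncc1>>C[CH:5]=[C:7]=[C:9](c1ccncc1)[CH2:3][CH:2]=[O:1]`. O1 links two carbons: C5, and C2 of a vinyl group whose other carbon is C3. C5 carries a methyl group, a hydrogen and the alkyne carbon C7. The alkyne runs from C7 to C9, and C9 holds a pyridine ring through the ring carbon opposite the nitrogen.

B: Read the right side against it. C3 is bonded to C9, and O1 is bonded to C2 alone, as the oxygen of an aldehyde. C5, C7 and C9 make up an allene, with the pyridine ring still on C9.

A: So one bond forms, C3-C9, and one breaks, O1-C5. C2-O1 rises to a double bond and C3-C2 drops to a single bond. C5-C7 is single on the left and double on the right; C7-C9 is triple on the left and double on the right. At the transition state the reacting atoms O1, C2, C3, C9, C7 and C5 form a ring of six atoms.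

B: What class does that put the step in?

A: The step drawn here, read from left to right, is a propargyl Claisen-type [3,3]-sigmatropic rearrangement to an allene. In the computed transition state, the group on the carbon losing its bond to oxygen is pseudo-axial: seen along the breaking bond, it lies nearer than that carbon's hydrogen to the carbon beyond the oxygen; the pseudo-equatorial arrangement was not computed, so this barrier is that of the pseudo-axial arrangement alone and is not shown to be the reaction's lowest.

B: Take the energies and the bond orders along the path now.

A: For the energies, unless something else is named, an energy here is an electronic energy at B3LYP-D3(BJ)/def2-SVP in the gas phase, and a barrier is counted from the minimum at the reactant end of the path. For the bonds, bond orders are Wiberg bond orders in the IAO basis.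

B: Where do C3-C9 and O1-C5 stand on the climb?

A: In the calculation, 25% into the stretch of the path in which the bonds change, the electronic energy at B3LYP-D3(BJ)/def2-SVP in the gas phase stands at 23.3 kcal/mol above the minimum at the reactant end of the path; C3-C9 is 2.43 Å long (bond order 0.14), O1-C5 is 1.72 Å long (0.64).

B: Where does the transition state lie?

A: The transition state comes at 40% of the stretch of the path in which the bonds change.

B: As a pair, how far have C3-C9 and O1-C5 moved in bond order there?

A: The two forming and breaking bonds have made 41% of their change in bond order at the transition state, on average: by that measure (under 40% early, over 60% late) it is central; where it lies on the way, in per cent of the stretch, is another measure.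

B: How high is the barrier?

A: The climb comes out as a barrier of 26.2 kcal/mol in electronic energy above the minimum at the reactant end of the path at B3LYP-D3(BJ)/def2-SVP in the gas phase. Beside it stands a barrier of 31.9 kcal/mol in electronic energy above the minimum at the reactant end of the path at ωB97M-V/def2-TZVP//B3LYP-D3(BJ)/def2-SVP in the gas phase. The path runs in one stage.

B: What do C3-C9 and O1-C5 look like at the close of the stretch in which they change?

A: There the calculation has this: 100% into the stretch of the path in which the bonds change, the electronic energy at B3LYP-D3(BJ)/def2-SVP in the gas phase stands at 4.6 kcal/mol below the minimum at the reactant end of the path; C3-C9 is 1.58 Å long (bond order 0.92), O1-C5 is 2.44 Å long (0.03). At 100% of that stretch the path is not yet at its end: the energy there lies 17.1 kcal/mol above the minimum at the product end of the path. The step as a whole comes out with a reaction energy of -21.7 kcal/mol in electronic energy between the minima at the two ends of the path at B3LYP-D3(BJ)/def2-SVP in the gas phase.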